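The question is what "the barrier" of the step below means, given that one saddle point can be quoted as several different numbers.

In `C1CC1[C:8]#[N+:7][O-:2]`, C8 carries a cyclopropyl group and is triply bonded to N7, which carries O2; N7 bears the formal positive charge and O2 the formal negative one. In `O=C/[CH:3]=[CH:9]/c1ccco1`, C3 bears an aldehyde group and C9 a furan ring, and the two carbons share a trans double bond. The two molecules are drawn going to `O=C[C@H:3]1[C:8](C2CC2)=[N:7][O:2][C@@H:9]1c1ccco1`. C8-C3 and O2-C9 are the new bonds, so a ring of five atoms closes through C3, C8, N7, O2 and C9. C3-C9 drops to a single bond, and C8-N7 stands as a double bond in the product.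

The step drawn here, read from left to right, is a 1,3-dipolar cycloaddition of a nitrile oxide to an alkene.

The saddle point of this step has the reacting atoms in a ring of five atoms, with the carbonyl group on C3 s-trans. How high does it stand, and what becomes of that height when the kind of energy or the level changes?

The setting, unless another is named: electronic energy, ωB97M-V/def2-TZVP//B3LYP-D3(BJ)/def2-SVP, the gas phase; a barrier is measured from the separated molecules. On that footing, the calculation finds a barrier of 9.6 kcal/mol in electronic energy above the separated molecules at ωB97M-V/def2-TZVP//B3LYP-D3(BJ)/def2-SVP in the gas phase.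

Now the kinds of energy, one rung at a time. The next rung holds a barrier of 10.2 kcal/mol in electronic energy with zero-point energy above the separated molecules at ωB97M-V/def2-TZVP//B3LYP-D3(BJ)/def2-SVP in the gas phase. One rung on stands a barrier of 9.8 kcal/mol in enthalpy above the separated molecules at ωB97M-V/def2-TZVP//B3LYP-D3(BJ)/def2-SVP in the gas phase. The free energy brings a barrier of 22.8 kcal/mol in free energy (harmonic, 1 atm) above the separated molecules at ωB97M-V/def2-TZVP//B3LYP-D3(BJ)/def2-SVP in the gas phase. Seen from the level of the geometries, going from electronic energy to free energy (harmonic, 1 atm) at B3LYP-D3(BJ)/def2-SVP in the gas phase raises the barrier, counted from the separated molecules, by 13.2 kcal/mol.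

The low modes are the next choice, and their treatment gives a barrier of 23.9 kcal/mol in free energy (low modes after Grimme, 1 atm) above the separated molecules at ωB97M-V/def2-TZVP//B3LYP-D3(BJ)/def2-SVP in the gas phase. Seen again from the level of the geometries, going from electronic energy to free energy (low modes after Grimme, 1 atm) at B3LYP-D3(BJ)/def2-SVP in the gas phase raises the barrier, counted from the separated molecules, by 14.3 kcal/mol.

The standard state of a free energy for dissolved molecules is the reference concentration at which each species is counted, a molar concentration in place of a gas pressure. On that reference, the harmonic treatment gives a barrier of 20.9 kcal/mol in free energy (harmonic, 1 M) above the separated molecules at ωB97M-V/def2-TZVP//B3LYP-D3(BJ)/def2-SVP in the gas phase. The treatment of the low modes then gives a barrier of 22.0 kcal/mol in free energy (low modes after Grimme, 1 M) above the separated molecules at ωB97M-V/def2-TZVP//B3LYP-D3(BJ)/def2-SVP in the gas phase.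

What happens when the geometries stay and only the level of the single-point energy changes? With the saddle point and the minima on both sides kept as optimised at B3LYP-D3(BJ)/def2-SVP, the barrier in electronic energy above the separated molecules in the gas phase comes to 5.3 kcal/mol at B3LYP-D3(BJ)/def2-SVP, 10.3 kcal/mol at ωB97X-D/6-311+G(d,p), 8.8 kcal/mol at ωB97X-D/def2-SVP and 9.6 kcal/mol at ωB97M-V/def2-TZVP. Taking the other levels in turn, set against B3LYP-D3(BJ)/def2-SVP, ωB97X-D/def2-SVP//B3LYP-D3(BJ)/def2-SVP raises the barrier, counted from the separated molecules, by 3.5 kcal/mol, both in electronic energy in the gas phase. Next, set against B3LYP-D3(BJ)/def2-SVP, ωB97X-D/6-311+G(d,p)//B3LYP-D3(BJ)/def2-SVP raises the barrier, counted from the separated molecules, by 5.0 kcal/mol, both in electronic energy in the gas phase.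

Where does the step lead? The geometry level gives a -22.2 kcal/mol reaction energy in electronic energy between the minima at the two ends of the path at B3LYP-D3(BJ)/def2-SVP in the gas phase. The step closes with a -34.4 kcal/mol reaction energy in electronic energy between the minima at the two ends of the path at ωB97M-V/def2-TZVP//B3LYP-D3(BJ)/def2-SVP in the gas phase.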